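`O=[C:3]1[C@H:11]2[CH:7]=[C:9](Cl)[C@@H:1]([O:10]1)[C:2](c1cccs1)=[CH:8]2`

Chlorine sits on C9 and a thiophene ring, joined through its carbon next to sulfur, sits on C2; C9 and C2 are both neighbours of the bridgehead C1 in the reaction `O=[C:3]1[C@H:11]2[CH:7]=[C:9](Cl)[C@@H:1]([O:10]1)[C:2](c1cccs1)=[CH:8]2>>O=[C:3]=[O:10].Cl[c:9]1[cH:7][cH:11][cH:8][c:2](-c2cccs2)[cH:1]1`.

The step drawn here, read from left to right, is a retro-Diels-Alder loss of carbon dioxide from the bicyclic adduct of a 2-pyrone and an alkyne.

What holds the adduct together? Two bridgeheads, C11 and C1, each carry one hydrogen and are linked by three bridges of two atoms each. One bridge is the lactone unit, with the carbonyl carbon C3 on C11 and the ring oxygen O10 on C1. The second is the double bond C7-C9, with C7 on C11 and C9 on C1. The third is the double bond C8-C2, with C8 on C11 and C2 on C1. C7 and C8 each carry one hydrogen.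

Which bonds must break? Two do, C11-C3 and C1-O10, and they join the lactone bridge to its two bridgeheads.

What leaves? O10-C3 rises to a double bond, and C3 with its two oxygens departs as carbon dioxide, `O=[C:3]=[O:10]`.

What is new in the carbon skeleton? The six carbons C11, C7, C9, C1, C2 and C8 now make up the benzene ring of `Cl[c:9]1[cH:7][cH:11][cH:8][c:2](-c2cccs2)[cH:1]1`. C11-C7, C11-C8, C9-C1 and C1-C2 gain double-bond character, and C7-C9 and C8-C2 become bonds of that ring. C11 and C1 are now ring carbons bearing one hydrogen each, and C1 stands between the chlorine-bearing C9 and the thiophene-bearing C2.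

The geometries come from B3LYP-D3(BJ)/def2-SVP; the barriers, electronic energies in the gas phase, count from the reactant at its lowest located minimum. Between M06-2X/def2-TZVP and ωB97M-V/def2-TZVP this step's barrier moves by -0.5 kcal/mol: from 21.9 kcal/mol to 21.4 kcal/mol. Over 357 steps of the class, computed alike, that change has a median of -0.4 kcal/mol; its middle eight tenths run from -0.7 kcal/mol to -0.1 kcal/mol: this step lies inside that span. For a next step computed alike expect the barrier at ωB97M-V/def2-TZVP within 0.3 kcal/mol of its barrier at M06-2X/def2-TZVP plus the class's median: in the class itself that held for eight of ten or more of the steps. Taken as it is, this step's barrier at M06-2X/def2-TZVP misses the one at ωB97M-V/def2-TZVP by 0.5 kcal/mol; adding the median gives 21.5 kcal/mol and leaves 0.1 kcal/mol: within the allowance. The 357 steps counted include this step.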